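Student: How high is the barrier for this step, and how much does that number depend on the level of theory?

Tutor: Let us begin with the bonds, as the step is drawn: `CC(C)(C)[N+:1](=[CH2:4])[O-:2].CO[CH:9]=[CH2:7]>>CO[C@@H:9]1[O:2][N:1](C(C)(C)C)[CH2:4][CH2:7]1`. C4-C7 and O2-C9 have to be made. C4-N1 drops to a single bond, and C7-C9 drops to a single bond. Read the atoms off the left side: C4 is the methylene end of the first molecule, with N1 carrying the tert-butyl group, and O2 is the negatively charged oxygen on N1. In the second molecule, C7 is the methylene end of the alkene and C9 carries the methoxy group. C4 joins C7 and O2 joins C9, so a ring closes, and the drawn product has five ring atoms: C9, O2, N1, C4 and C7.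

As drawn, from left to right, this step is a 1,3-dipolar cycloaddition of a nitrone to an alkene.

The transition state is endo, with methoxy as the reference group, and its reacting atoms form a ring of five atoms. The saddle point and the minima on both sides were optimised at B3LYP-D3(BJ)/def2-SVP, and every other level here is a single point on those geometries. How high is the barrier at the geometry's own level, what do the other levels give, and how far apart do the numbers stand?

The level is B3LYP-D3(BJ)/def2-SVP in the gas phase, the energies are given in electronic energy and a barrier is counted from the separated molecules, unless something else is named. The geometry's own level gives a 7.2 kcal/mol barrier at B3LYP-D3(BJ)/def2-SVP in the gas phase, in electronic energy, above the separated molecules. Changing the basis set in a single point gives a 12.7 kcal/mol barrier at B3LYP-D3(BJ)/def2-TZVP//B3LYP-D3(BJ)/def2-SVP in the gas phase, in electronic energy, above the separated molecules. Keeping that basis set and changing to the next functional, the calculation arrives at a 14.8 kcal/mol barrier at ωB97X-D/def2-TZVP//B3LYP-D3(BJ)/def2-SVP in the gas phase, in electronic energy, above the separated molecules.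

Now the energy of the whole step, from the two molecules to the ring. The optimisation level gives a -33.0 kcal/mol reaction energy at B3LYP-D3(BJ)/def2-SVP in the gas phase, in electronic energy, between the separate, relaxed molecules of the two sides. The first single point gives a -25.6 kcal/mol reaction energy at B3LYP-D3(BJ)/def2-TZVP//B3LYP-D3(BJ)/def2-SVP in the gas phase, in electronic energy, between the separate, relaxed molecules of the two sides. The second gives a -33.2 kcal/mol reaction energy at ωB97X-D/def2-TZVP//B3LYP-D3(BJ)/def2-SVP in the gas phase, in electronic energy, between the separate, relaxed molecules of the two sides.

Return to the barrier and take the levels in the same order. With B3LYP-D3(BJ)/def2-SVP as the reference, B3LYP-D3(BJ)/def2-TZVP//B3LYP-D3(BJ)/def2-SVP gives a barrier, counted from the separated molecules, that is 5.5 kcal/mol higher, in electronic energy in the gas phase. For the second single point, with B3LYP-D3(BJ)/def2-SVP as the reference, ωB97X-D/def2-TZVP//B3LYP-D3(BJ)/def2-SVP gives a barrier, counted from the separated molecules, that is 7.6 kcal/mol higher, in electronic energy in the gas phase.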